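`C[C@H:6](CC#N)[OH:8]`

Take the ring of four reacting atoms at the saddle point, C6, H6, H8 and O8, and read it from the step as drawn: `C[C@H:6](CC#N)[OH:8]>>C[C:6](CC#N)=[O:8].[H][H]`. The steps of one class all share one pattern of changing bonds between the same elements; in this step a hydrogen-hydrogen bond forms, a carbon-hydrogen bond breaks, a hydrogen-oxygen bond breaks and a carbon-oxygen single bond becomes a double bond; the members are steps that start from one molecule, taken from two public data sets and computed anew. The class takes in which changing bonds share an atom and leaves out all else in a structure; in size the members go up to 9 non-hydrogen atoms.

What do you have on the left? You have one molecule, a secondary alcohol and a nitrile in a single four-carbon chain. Look at C6: it carries a methyl group, the hydrogen H6, the oxygen O8 and a methylene carbon that bears the cyano group. Those are four different groups, so C6 is a stereocentre as drawn. And O8? It is the hydroxyl oxygen, bonded to C6 and to its hydrogen H8. You can see that C6 and O8 are bonded to each other and that each of them holds one of the two reacting hydrogens.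

Which bonds change? C6-H6 breaks and O8-H8 breaks. H6-H8 forms between the two hydrogens. C6-O8 rises to a double bond.

What is new on the right? You now have two molecules. One is a keto nitrile, in which C6 bears a double bond to O8 and no hydrogen; with three groups on C6, the stereocentre is gone, and O8 bears no hydrogen either. The other is molecular hydrogen, H6-H8.

Measured from the minimum at the reactant end of the path, the two barriers share one level, B3LYP-D3(BJ)/def2-SVP, which also gave geometries and harmonic frequencies; the gas counts as ideal, 1 atm, 298.15 K; in this class one molecule passes through the saddle point. From electronic to Gibbs free energy a barrier adds three changes: zero-point energy, thermal enthalpy, and entropy times minus the temperature. This step's barrier: 86.6 kcal/mol in electronic energy, 80.9 kcal/mol in free energy; the correction is -5.7 kcal/mol. 102 of this class's steps give a median correction of -5.9 kcal/mol; their middle four fifths span -6.9 kcal/mol to -5.4 kcal/mol; the step told here lies inside that range. The rule to carry over: electronic barrier less 5.9 kcal/mol gives the barrier in free energy, within 1.0 kcal/mol for at least four in five counted steps. For this step the median correction gives 80.7 kcal/mol, the computed barrier 80.9 kcal/mol: a gap of 0.2 kcal/mol, inside the margin.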